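`O=[C:8]=[CH:5]F.COC(C[CH:7]=[O:6])OC>>COC(C[C@H:7]1[C@@H:5](F)[C:8](=O)[O:6]1)OC`

`C[CH:5]=[C:8]=O.COC(C[CH:7]=[O:6])OC>>COC(C[C@@H:7]1[C@H:5](C)[C:8](=O)[O:6]1)OC`

Each of the two reactions drawn here, read from left to right, is a [2+2] cycloaddition of a ketene with a carbonyl compound to a beta-lactone.

The two reactions differ at a single place: the group on C5 of the ketene, a fluorine atom in the fluoro member and a methyl group in the methyl member. In either ketene, C5 also bears one hydrogen and is doubly bonded to C8, which is doubly bonded in turn to the terminal oxygen. The partner is the same molecule in both members: an aldehyde whose carbonyl group, C7 doubly bonded to O6, is joined through one methylene to a carbon bearing two methoxy groups. In both members two bonds form: C5-C7 joins the ketene's substituted carbon to the aldehyde carbon, and C8-O6 joins the ketene's central carbon to the aldehyde oxygen. C5-C8 drops to a single bond, and C7-O6 drops to a single bond. The varied group stands directly on C5, a reacting atom at which the new bond C5-C7 forms. Each product is a four-membered lactone. Its ring runs through O6, C8, C5 and C7: C8 keeps the carbonyl oxygen outside the ring, C5 carries the varied group and a hydrogen, and C7 carries a hydrogen and the chain with the two methoxy groups.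

The numbers compared are electronic energies at B3LYP-D3(BJ)/def2-SVP; two barriers that lie 1.0 kcal/mol or less apart count as too close to call; one set of geometries, from the gas phase, serves both media; either member's barrier starts from the separated molecules. In the gas phase the calculation gives 12.4 kcal/mol for the fluoro member and 23.5 kcal/mol for the methyl member; the fluoro member's is the lower by 11.1 kcal/mol. In a conductor-like polarizable continuum model of acetonitrile the barrier is 12.1 kcal/mol for the fluoro member and 23.2 kcal/mol for the methyl member, a gap of 11.1 kcal/mol with the fluoro member as the lower. Going from the gas phase to the conductor-like model of acetonitrile, the barrier of the fluoro member moves by -0.3 kcal/mol, that of the methyl member by -0.3 kcal/mol; the gap, the methyl member's barrier less the fluoro member's, stays at +11.1 kcal/mol: unchanged to the tenth. Taking the counted pairs of the class together, 455 pairs of 355 reactions, the sizes of the moves have these medians: 0.9 kcal/mol for a barrier, 0.7 kcal/mol for a gap; for eight of ten gaps the move is 1.5 kcal/mol or less; counted over the 332 pairs whose gap is called in the gas phase: the same order in the conductor-like model of acetonitrile in 306, the other order in 5, too close to call in 21; this pair is among those counted. For a further pair of this class, what the gap is in the gas phase serves as the estimate in the conductor-like model of acetonitrile, and eight of ten stay within 1.5 kcal/mol of that; a single barrier moves further, though by less than twice as much: 0.9 kcal/mol in the median against 0.7 kcal/mol; how true the continuum model is lies outside these numbers. For this pair the gap's move is 0.0 kcal/mol: within the 1.5 kcal/mol that covers eight cases of ten; the order of the two holds, with the fluoro member the lower in the gas phase as in the conductor-like model of acetonitrile.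

How often such an estimate holds was counted on some computed cases of the class; for further cases it may hold less often.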